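The bonds to be made and broken are named by the atom labels of `CN=[C:1]=[N:5]C1CCCC1.[O:4]=[CH:8][OH:6]>>C/N=[C:1](/[NH:5]C1CCCC1)[O:4][CH:8]=[O:6]`: N5-H6 and C1-O4 form, and O6-H6 breaks. The step drawn here, read from left to right, is an addition of a carboxylic acid to a carbodiimide over a ring of six, giving the O-acylisourea. Two molecules stand on the left. The carbodiimide `CN=[C:1]=[N:5]C1CCCC1` has C1 as its central carbon; N5, one of its two nitrogens, carries a cyclopentyl ring, and the other nitrogen carries a methyl group. The acid `[O:4]=[CH:8][OH:6]` is formic acid: its carbon C8 bears one hydrogen, O4 is the carbonyl oxygen, and O6 is the hydroxyl oxygen, which holds H6. One molecule stands on the right, `C/N=[C:1](/[NH:5]C1CCCC1)[O:4][CH:8]=[O:6]`. In it, the carbonyl oxygen of the acid is joined to the central carbon of the carbodiimide, and the acidic hydrogen sits on the nitrogen that bears the cyclopentyl ring. N5-C1 drops to a single bond. O4-C8 also drops to a single bond, and C8-O6 rises to a double bond. The two oxygens of the acid exchange their roles: O4 is now the bridging oxygen between C1 and C8, and O6 is now the carbonyl oxygen of a formyl group, with no hydrogen of its own. Throughout this class two molecules become one; both reaction energies are taken between the separate, relaxed molecules of the two sides, the reactant side's energy being taken off the product side's; everything here is at B3LYP-D3(BJ)/def2-SVP in the gas phase, the geometries and harmonic frequencies too; each species counts as an ideal gas at 1 atm, 298.15 K; what is called the entropy term is minus the temperature times the change of entropy: plus where entropy is lost, minus where it is gained. The electronic reaction energy of this step, -19.9 kcal/mol, becomes -4.9 kcal/mol in free energy: the correction amounts to +15.0 kcal/mol. One molecule is left where two moved and turned freely, their lost motion now vibration: the entropy term alone comes to +13.0 kcal/mol; zero-point energy and thermal enthalpy make up the other +2.0 kcal/mol of the correction. Over all 30,148 computed steps in which two molecules become one, whatever their class, none larger than 28 non-hydrogen atoms, the corrections have +18.1 kcal/mol as their median, and four in five of them lie from +16.0 kcal/mol to +19.8 kcal/mol; where no class is known, the rule by the count of molecules serves: add 18.1 kcal/mol to the electronic reaction energy and keep a margin of 2.1 kcal/mol. That margin comes from the classes counted, most of them cycloadditions, and does not hold for every class: many steps that join two molecules add only about 15 kcal/mol. Taken by itself, this class has 71 counted steps with a median correction of +15.3 kcal/mol, and +14.6 kcal/mol to +16.4 kcal/mol holds four in five; the step told here stands inside that range. The class's rule gives a further step's reaction energy in free energy as its electronic reaction energy plus 15.3 kcal/mol, and its margin is 1.1 kcal/mol (that range's widest reach from the median: at least four in five of the counted corrections are inside that margin); it is the correction's spread that the margin measures: how accurate the reaction energy is at this level is another matter. Worked on this step, the rule by the count of molecules gives -1.8 kcal/mol; the calculation has -4.9 kcal/mol; the two lie 3.1 kcal/mol apart, outside the count's margin of 2.1 kcal/mol. Worked with the class's median, -19.9 kcal/mol plus 15.3 kcal/mol comes to -4.6 kcal/mol, which lies 0.3 kcal/mol from the computed -4.9 kcal/mol, inside the class's margin of 1.1 kcal/mol; the nearer estimate is the class's.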